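How high is the barrier for the step I have in front of me? I write it down: `c12NCCSc2cc(Cl)cc1[C@@:7]([NH2+:5]CCC)([O-:8])OC.[nH:4]1[c:11](cccc1)=[O:1]>>N1CCSc2cc(cc([C@@:7]([NH:5]CCC)([OH:8])OC)c12)Cl.[c:11]1([OH:1])[n:4]cccc1`

What happens here is a proton relay by way of 2-pyridone which converts a zwitterionic tetrahedral adduct into the neutral one.

I read the left side. In the molecule around C7, that carbon carries four groups: N5, O8, a methoxy group and a benzene ring. N5 holds a propyl group and H5, and it bears a positive formal charge. O8 bears a negative formal charge. The benzene ring has a chlorine and is fused to a six-membered ring with one nitrogen and one sulfur. In the pyridone, N4 carries H4, and C11 next to it carries O1 as a double bond.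

Now the right side. Both formal charges on the adduct are gone. O8 carries the former H4, O1 carries the former H5, and N4 has no hydrogen.

That fixes my list. Two bonds have to form: O8-H4 and H5-O1. Two have to break: N5-H5 and N4-H4. O1-C11 turns into a single bond. C7-N5 is drawn single on both sides.

So I have open questions. At the transition state, which new bond is the shorter? Which breaking bond is the longer? And what do the bond orders say?

I take the new bonds. O8-H4 at the saddle point, 1.15 Å, is shorter than H5-O1, 1.48 Å. For scale, I set beside them O8-H4 measuring 0.99 Å at the path's product end and H5-O1 measuring 1.00 Å at the product end.

Next, the breaking bonds. N4-H4 in the transition state, 1.35 Å, is longer than N5-H5, 1.10 Å. For scale again, I note N5-H5 measuring 1.04 Å at the path's start and N4-H4 measuring 1.05 Å at the reactant end of the path.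

Now I turn to bond orders. For what comes next, GFN2-xTB gave the bond orders, of Wiberg's kind. The two new bonds show a bond order of 0.50 for O8-H4 at the saddle and a bond order of 0.19 for H5-O1. The two breaking bonds show a bond order of 0.69 for N5-H5 and a bond order of 0.36 for N4-H4. What about the two bonds between heavy atoms? The computed structure has a bond order of 0.81 for C7-N5 and a bond order of 1.38 for O1-C11.

I am ready for the energy. Here, numbers mean gas-phase electronic energy, counted from the minimum on the reactant side, where nothing else is named; at the start of the path the molecules form one complex. The source of the energies and structures is a neural network potential named OrbMol v2.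

So, back to my opening question: how high? The calculation finds a barrier of 5.2 kcal/mol. One starting conformer lies behind the barrier.

One thing remains: where does the step come out? It comes out at a reaction energy of -1.1 kcal/mol from the first minimum to the last, with the products still together as one complex. The potential was fitted to ωB97M-V with def2-TZVPD. To match DFT on similar steps, the energy of the saddle point was lowered by three tenths of a kcal/mol.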